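Which bonds change in the step `O=[c:8]1[o:3][c:9](-c2ccccc2)[n:2][n:4]1-c1ccc(Cl)cc1>>O=[C:8]=[O:3].Clc1ccc([N-:4][N+:2]#[C:9]c2ccccc2)cc1`, and what barrier does it have?

The reactant `O=[c:8]1[o:3][c:9](-c2ccccc2)[n:2][n:4]1-c1ccc(Cl)cc1` carries a phenyl group on C9 and a para-chlorophenyl group on N4, and a carbonyl oxygen outside the ring stands on C8. The step drawn here, read from left to right, is a loss of carbon dioxide from a 1,3,4-oxadiazol-2(3H)-one to a nitrile imine.

The reactant is a five-membered ring made up of C8, O3, C9, N2 and N4. Going round it, O3 links C8 to C9, N2 is joined to C9 by a double bond as drawn, N2 is bonded to N4, and N4 closes the ring back to C8. C8 is therefore bonded to three heteroatoms: O3, N4 and the carbonyl oxygen. C9 bears O3, N2 and the phenyl group, and N2 bears no substituent.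

Two bonds break, both of them in the ring: C9-O3 is lost, and N4-C8 is lost. These two cuts divide the ring into two fragments. C8 departs with O3 and the carbonyl oxygen, and C8-O3 rises to a double bond, so this fragment is `O=[C:8]=[O:3]`, with C8 doubly bonded to both oxygens. The other fragment, `Clc1ccc([N-:4][N+:2]#[C:9]c2ccccc2)cc1`, is an open chain in which the nitrogen-nitrogen bond remains. In it, C9-N2 is drawn as a triple bond, N2 bears a formal positive charge and N4 a formal negative charge, and C9 and N4 keep their aryl groups. No bond forms between atoms that were previously unbonded.

The geometries come from B3LYP-D3(BJ)/def2-SVP; the barriers, electronic energies in the gas phase, count from the reactant at its lowest located minimum. This step's barrier is 59.3 kcal/mol at M06-2X/def2-TZVP and 60.1 kcal/mol at ωB97M-V/def2-TZVP: it moves by +0.8 kcal/mol. Its class, 54 steps computed alike, has a median of +0.7 kcal/mol for that change, with eight of ten from +0.5 kcal/mol to +1.4 kcal/mol: this step lies inside that span. For a next step of this class computed alike: add the class's median to the barrier at M06-2X/def2-TZVP and allow for 0.7 kcal/mol: in eight of ten or more of these steps the sum lay that near the barrier at ωB97M-V/def2-TZVP. For this step the sum is 60.0 kcal/mol and the barrier at ωB97M-V/def2-TZVP 60.1 kcal/mol: 0.1 kcal/mol apart, within the allowance; with nothing added the two barriers lie 0.8 kcal/mol apart; this step is itself among the 54 steps counted.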